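Notes on this one, for later. The forecaster could see the two structures, which bonds change, the level, the medium and what was being asked. It could see none of the computed numbers. The reaction as drawn: `N#Cc1ccc([N:4]=[N+:9]=[N-:1])cc1.c1coc([C:7]#[CH:8])c1>>N#Cc1ccc(-[n:4]2[n:9][n:1][cH:8][c:7]2-c2ccco2)cc1`. As drawn, from left to right, this step is a 1,3-dipolar cycloaddition of an azide to an alkyne. Partner A is `N#Cc1ccc([N:4]=[N+:9]=[N-:1])cc1`, which bears N1, N4 and N9, and partner B is `[CH:8]#[C:7]c1ccco1`, which bears C7 and C8.

Reading the drawing first. Partner A carries the azide chain on a benzene ring, with a cyano group on the opposite ring carbon. N4 is the chain atom joined to that ring, N9 is the middle atom and N1 is the free end. Partner B has a furan ring joined to C7, and C7 is triple-bonded to C8, the end carbon that bears the hydrogen. Two bonds form, N4-C7 and N1-C8. The product holds a new five-membered ring of three nitrogens and two carbons. On that ring the cyanophenyl group and the furan ring stand on neighbouring atoms, N4 and C7.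

Now the forecaster's line of thought. The forecaster reasoned that neither partner was strongly activated. It reasoned that the cyano group should lower the orbitals of partner A somewhat. It reasoned that the furan ring should raise the occupied orbital of partner B. The forecaster expected that help to be small. It reasoned that this path would push the two rings toward each other, at some cost in energy. The forecaster concluded with a single figure for the barrier. For the geometry, the forecaster reasoned that C8 would be the open end for N1 to reach. It reasoned that the push between the two rings and weaker frontier overlap would hold N4 and C7 apart. The forecaster concluded with a length for each of the two contacts. Both lengths were expected to stay far from those of the finished ring bonds. The partners were expected to have bent only moderately. The forecaster concluded that the transition state would be early.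

Now for what the calculation has. Unless the sentence names something else, read every energy as electronic energy at ωB97M-V/def2-TZVP on geometries from B3LYP-D3(BJ)/def2-SVP in the gas phase and every barrier as measured from the separated molecules. First come the frontier levels of the separated partners. Partner A has the HOMO of partner A at -6.9 eV at B3LYP-D3(BJ)/def2-SVP and the LUMO of partner A at -2.1 eV at B3LYP-D3(BJ)/def2-SVP. Partner B has the HOMO of partner B at -6.2 eV at B3LYP-D3(BJ)/def2-SVP and the LUMO of partner B at -0.9 eV at B3LYP-D3(BJ)/def2-SVP. The gap from the HOMO of partner B to the LUMO of partner A at B3LYP-D3(BJ)/def2-SVP, 4.1 eV, is smaller than the gap from the HOMO of partner A to the LUMO of partner B at B3LYP-D3(BJ)/def2-SVP, 6.0 eV.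

What does bending the partners into their saddle-point shapes cost? The electronic distortion energy of partner B at B3LYP-D3(BJ)/def2-SVP in the gas phase, 7.4 kcal/mol, is smaller than that of partner A, 19.6 kcal/mol. Once distorted, the partners meet with an electronic interaction energy of -15.3 kcal/mol between the two distorted partners at the transition state at B3LYP-D3(BJ)/def2-SVP in the gas phase. The 19.6 kcal/mol of electronic energy to distort partner A, the 7.4 kcal/mol of electronic energy to distort partner B and the electronic interaction energy of -15.3 kcal/mol between them add up to the barrier of 11.7 kcal/mol in electronic energy above the separated molecules at B3LYP-D3(BJ)/def2-SVP in the gas phase. The calculation settles the climb at a barrier of 18.3 kcal/mol in electronic energy above the separated molecules at ωB97M-V/def2-TZVP//B3LYP-D3(BJ)/def2-SVP in the gas phase. The blind forecast of 27.0 kcal/mol for the barrier in electronic energy above the separated molecules at ωB97M-V/def2-TZVP//B3LYP-D3(BJ)/def2-SVP in the gas phase came out 8.7 kcal/mol too high. The other end of the path comes with a -70.0 kcal/mol reaction energy in electronic energy between the separate, relaxed molecules of the two sides at ωB97M-V/def2-TZVP//B3LYP-D3(BJ)/def2-SVP in the gas phase.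

On to the route between the two ends. The path runs in one stage. The optimised saddle point has an N4-C7 distance of 2.36 Å at the transition state. The forecast of 2.38 Å for N4-C7 came out 0.02 Å too long, which counts as a hit. The other forming bond has an N1-C8 distance of 2.03 Å. The forecast of 2.17 Å for N1-C8 came out 0.14 Å too long, which counts as a hit. For scale, the finished ring has an N4-C7 distance of 1.37 Å at the product end of the path and an N1-C8 distance of 1.36 Å.

Lengths alone leave out the electrons, so bond orders are next. The bond orders are of Wiberg's kind, in the IAO basis and the charges are IAO charges, at B3LYP-D3(BJ)/def2-SVP. The two new contacts carry a bond order of 0.20 for N4-C7 at the transition state and a bond order of 0.37 for N1-C8. The bonds already present in the reacting units stand at a bond order of 2.08 for N9-N1 and a bond order of 2.44 for C7-C8. N4-C7 has made 16% of its change in bond order, and N1-C8 has made 27% of its change in bond order. On average the two forming bonds stand at 22% of their change in bond order, with a synchronicity of 0.74 at the transition state. Where on the path does the saddle point sit? The blind forecast that the transition state would be early holds: this is an early transition state.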